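`F[C@H:7]1[CH2:1][CH:3]=[N:8]1`

The bonds to be made and broken all lie among C1, C3, C7 and N8, in the reaction as drawn: `F[C@H:7]1[CH2:1][CH:3]=[N:8]1>>F/[CH:7]=[N:8]/[CH:3]=[CH2:1]`. The step drawn here, read from left to right, is a four-electron ring opening of a 1-azetine.

What does the reactant contain? It is a ring of four atoms, joined in the order C7, C1, C3, N8 and back to C7. C3 and N8 share the one double bond of the ring, and C3 carries one hydrogen. N8 carries no hydrogen and has just its two ring neighbours, bound to C3 by the double bond and to C7 by a single bond. C1 is a methylene carbon lying between C7 and C3.

What sits at the carbon on the other side of N8? C7 is saturated and bears a fluorine and one hydrogen, and it is the one stereocentre of the molecule as drawn. The fluorine is the one substituent on the ring; every other position is taken by hydrogen.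

Which bond is lost? C1-C7 breaks, and this opens the ring. Comparing the two drawings, one bond breaks and no new connection between atoms forms.

What is new in the product? C1-C3 rises to a double bond, N8-C7 rises to a double bond, and C3-N8 drops to a single bond. The product is an open chain of four atoms, C1, C3, N8 and C7, with C1 as a terminal methylene and C7 as a double-bonded carbon bearing the fluorine and one hydrogen. As drawn, the fluorine and C3 stand on opposite sides of the double bond between C7 and N8.

On geometries from B3LYP-D3(BJ)/def2-SVP throughout: electronic energies in the gas phase, with barriers from the reactant at its lowest located minimum.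

This step's barrier is 26.5 kcal/mol at B3LYP/def2-SVP and 26.3 kcal/mol at B3LYP-D3(BJ)/def2-SVP: it moves by -0.2 kcal/mol. Among the 328 steps of its class computed alike the median move is -0.3 kcal/mol; between -1.3 kcal/mol and +0.3 kcal/mol lie eight of ten: this step lies inside that span. Between B3LYP/def2-SVP and B3LYP-D3(BJ)/def2-SVP the class's median move is small, -0.3 kcal/mol: on a next step of this class computed alike it is the allowance that counts: 1.0 kcal/mol around the barrier at B3LYP/def2-SVP with the median added, as in eight of ten or more of these steps. Tried on this step: 26.2 kcal/mol expected, 26.3 kcal/mol found at B3LYP-D3(BJ)/def2-SVP: off by 0.1 kcal/mol, inside the allowance.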